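`COC(=O)O[C:2]1=[C:4](C)[C:7](=[O:5])[C:9](=[O:10])[O:3]1`

Question: how high is the barrier of this step, and what does that figure mean beside the other numbers that can be quoted for the same saddle point?

In the reactant, the carbonate group sits on C2 and a methyl group on C4, the two ends of the ring double bond. C7 and C9 are neighbouring carbonyl carbons bearing O5 and O10, and O3 links C9 back to C2. The molecule `COC(=O)OC1=C(C)C(=O)C(=O)O1` is a five-membered ring. The step as drawn is `COC(=O)O[C:2]1=[C:4](C)[C:7](=[O:5])[C:9](=[O:10])[O:3]1>>COC(=O)O[C:2]([C:4](C)=[C:7]=[O:5])=[O:3].[C-:9]#[O+:10]`. The step drawn here, read from left to right, is a loss of carbon monoxide from a furan-2,3-dione to an alpha-oxoketene. Two bonds break, O3-C9 and C9-C7, and C9 leaves with O10 as carbon monoxide. O3-C2 rises to a double bond, C4-C2 drops to a single bond and C7-C4 rises to a double bond.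

The forecaster argued that the carbonate oxygen would support the developing carbonyl at C2. The forecaster judged the open chain to be conjugated through C4 into that carbonyl. The forecaster reasoned that two sigma bonds would be lost and that only pi bonds and the triple bond of carbon monoxide would be gained. The reaction should then be uphill in electronic energy. The barrier was expected to stand clear above the reaction energy. The forecaster argued that the transition state must stretch both bonds while the conjugation of the product would be only partly developed.

For all that follows, the level is ωB97M-V/def2-TZVP//B3LYP-D3(BJ)/def2-SVP in the gas phase and the energies are given in electronic energy, unless something else is named; a barrier is counted from the reactant at its lowest located minimum. The calculation places the saddle point at a barrier of 21.3 kcal/mol in electronic energy above the reactant at its lowest located minimum at ωB97M-V/def2-TZVP//B3LYP-D3(BJ)/def2-SVP in the gas phase. The blind forecast of 32.0 kcal/mol for the barrier in electronic energy above the reactant at its lowest located minimum at ωB97M-V/def2-TZVP//B3LYP-D3(BJ)/def2-SVP in the gas phase was 10.7 kcal/mol too high.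

Zero-point energy enters next, with a barrier of 18.8 kcal/mol in electronic energy with zero-point energy above the reactant at its lowest located minimum at ωB97M-V/def2-TZVP//B3LYP-D3(BJ)/def2-SVP in the gas phase. The enthalpy of activation is the heat content of the saddle point minus that of the reactant, each with its zero-point and thermal terms. Its value comes out as a barrier of 19.3 kcal/mol in enthalpy above the reactant at its lowest located minimum at ωB97M-V/def2-TZVP//B3LYP-D3(BJ)/def2-SVP in the gas phase. The harmonic free energy then gives a barrier of 17.9 kcal/mol in free energy (harmonic, 1 atm) above the reactant at its lowest located minimum at ωB97M-V/def2-TZVP//B3LYP-D3(BJ)/def2-SVP in the gas phase. The treatment of the low modes leads to a barrier of 18.1 kcal/mol in free energy (low modes after Grimme, 1 atm) above the reactant at its lowest located minimum at ωB97M-V/def2-TZVP//B3LYP-D3(BJ)/def2-SVP in the gas phase. The second standard state comes in with a barrier of 17.9 kcal/mol in free energy (harmonic, 1 M) above the reactant at its lowest located minimum at ωB97M-V/def2-TZVP//B3LYP-D3(BJ)/def2-SVP in the gas phase. With the low modes treated in the same way, the entry is a barrier of 18.1 kcal/mol in free energy (low modes after Grimme, 1 M) above the reactant at its lowest located minimum at ωB97M-V/def2-TZVP//B3LYP-D3(BJ)/def2-SVP in the gas phase.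

The count has one further starting point, and from there the step shows a barrier of 21.3 kcal/mol in electronic energy above the minimum at the reactant end of the path at ωB97M-V/def2-TZVP//B3LYP-D3(BJ)/def2-SVP in the gas phase.

The path ends with a reaction energy of 3.7 kcal/mol in electronic energy between the minima at the two ends of the path at ωB97M-V/def2-TZVP//B3LYP-D3(BJ)/def2-SVP in the gas phase. Its other figure is a reaction energy of 9.3 kcal/mol in electronic energy between the minima at the two ends of the path at B3LYP-D3(BJ)/def2-SVP in the gas phase. Separation gives a reaction energy of 4.8 kcal/mol in electronic energy between the separate, relaxed molecules of the two sides at ωB97M-V/def2-TZVP//B3LYP-D3(BJ)/def2-SVP in the gas phase. The blind forecast of 6.0 kcal/mol for the reaction energy in electronic energy between the separate, relaxed molecules of the two sides at ωB97M-V/def2-TZVP//B3LYP-D3(BJ)/def2-SVP in the gas phase was 1.2 kcal/mol too high, which counts as a hit.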